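The forecaster could see the structures, the bonds that change, the level, the medium and what was asked; it could see no number of the calculation. Let us put on the board what it had: `C[Si:2](C)(c1c(F)c(F)c(F)c(F)c1F)[CH2:4][C:7]#[N:8]>>C[Si:2](C)(c1c(F)c(F)c(F)c(F)c1F)[N:8]=[C:7]=[CH2:4]`.

As drawn, from left to right, this step is a 1,3 shift of silicon from carbon to nitrogen in alpha-silyl nitriles.

Reading the left side, Si2 carries two methyl groups, a pentafluorophenyl ring and the methylene carbon C4, and C4 is bonded to C7 of the cyano group. On the right side Si2 is bonded to N8, and N8, C7 and C4 form a cumulated chain. We can mark that on the drawing: Si2-C4 breaks, Si2-N8 forms, C4-C7 rises to a double bond, and C7-N8 goes from triple to double.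

The forecaster pictured Si2 bridging both ends of the cyanomethyl unit, pentacoordinate at the transition state, with Si2, C4, C7 and N8 in one ring. The forecaster reasoned that silicon would tolerate such bridging much better than carbon. It argued that the pentafluorophenyl group should make silicon more electrophilic and should lower the barrier. The forecaster expected the product to lie above the reactant. It reasoned that an uphill step would push the transition state toward the product side, so it expected a late transition state. The forecaster judged that the ring geometry would leave Si2-C4 well stretched and Si2-N8 already fairly short. It guessed a figure for each of these lengths and for the barrier.

Now we turn to the climb itself. What follows is free energy (harmonic, 1 M) at B3LYP-D3(BJ)/def2-TZVP on geometries from B3LYP-D3(BJ)/def2-SVP in the gas phase, with each barrier counted from the minimum at the reactant end of the path, wherever nothing else is named. The calculation finds a 51.7 kcal/mol barrier above the minimum at the reactant end of the path, in free energy (harmonic, 1 M) at B3LYP-D3(BJ)/def2-TZVP//B3LYP-D3(BJ)/def2-SVP in the gas phase. The blind forecast of 31.0 kcal/mol for the barrier in free energy (harmonic, 1 M) above the minimum at the reactant end of the path at B3LYP-D3(BJ)/def2-TZVP//B3LYP-D3(BJ)/def2-SVP in the gas phase proved 20.7 kcal/mol too low.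

Next we go to the saddle point and take the silicon-carbon bond, which we follow from the left side of the board. We write down Si2-C4 measuring 1.92 Å at the reactant end of the path, then Si2-C4 measuring 2.49 Å at the transition state. The forecast of 2.30 Å for Si2-C4 proved 0.19 Å too short.

Turning to the silicon-nitrogen bond, the optimised structures give Si2-N8 measuring 1.76 Å at the product end of the path, then Si2-N8 measuring 2.20 Å at the transition state. The forecast of 2.05 Å for Si2-N8 proved 0.15 Å too short, which counts as a hit.

How far has each bond come at the saddle point? We need one convention for that question. By bond order is meant the Wiberg bond order in the IAO basis, by charge the IAO charge, at B3LYP-D3(BJ)/def2-SVP. The structure carries Si2-C4 with a bond order of 0.23 at the transition state and Si2-N8 with a bond order of 0.24. Inside the cyanomethyl unit we write down C4-C7 with a bond order of 1.35 and C7-N8 with a bond order of 2.30.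

We can put those orders on a scale between the two ends of the path. On that scale, Si2-C4 has covered 74% of the way to its product bond order, and Si2-N8 has covered 28% of the way to its product bond order. At the transition state, Si2-N8 is less advanced than Si2-C4. The two forming and breaking bonds have made 51% of their change in bond order on average at the transition state. Along the path the bonds change in one stage. The blind forecast that the transition state would be late does not hold: this is a central transition state.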